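`c1cc([C@@H:9]2[CH:5]=[CH:6][CH2:1]2)ccn1`

The bonds to be made and broken, by their labels, are C9-C1, C9-C5, C6-C1 and C5-C6, and you read them off this reaction: `c1cc([C@@H:9]2[CH:5]=[CH:6][CH2:1]2)ccn1>>c1cc(/[CH:9]=[CH:5]\[CH:6]=[CH2:1])ccn1`. As drawn, from left to right, this step is an electrocyclic ring opening of a cyclobutene.

What is the reactant? You have a ring of four carbon atoms, C9, C5, C6 and C1 in that order, and a single bond joins C1 back to C9. Inside that ring, C5 and C6 share the one double bond, and each carries one hydrogen. C1 is a methylene carbon with two hydrogens. C9 carries one hydrogen and, outside the ring, a pyridine ring, joined through the carbon opposite the ring nitrogen. C9 is the one stereocentre of the molecule, drawn with a defined configuration. The molecule is neutral, with no formal charge on any atom.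

Which bond is lost? C9-C1 breaks. That is the one bond broken, and no pair of atoms that was unbonded in the reactant becomes bonded, so no new sigma bond forms anywhere. What of the remaining three? Each joins neighbours in the ring of the reactant. C5-C6 drops to a single bond. C9-C5 rises to a double bond. C6-C1 rises to a double bond.

What do you hold at the end? You hold an open chain of four carbons, a diene, with its two double bonds joined by a single bond. C1 is now a methylene end, and C9, at the other end of the chain, bears the pyridine ring and one hydrogen and is no longer a stereocentre. The double bond C9-C5 is drawn cis, with the pyridine ring on C9 and C6 on C5 on the same side of it.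

In this class one molecule passes through the saddle point; level, geometries and harmonic frequencies: B3LYP-D3(BJ)/def2-SVP; an ideal gas, 298.15 K, 1 atm; barriers count from the reactant at its lowest located minimum. Added here are the changes in zero-point energy and thermal enthalpy and the entropy term, which is minus the temperature times the change in entropy. The barrier goes from 34.8 kcal/mol in electronic energy to 33.3 kcal/mol in free energy: by -1.5 kcal/mol. Four in five of 208 counted reactions of the class show a correction from -2.5 kcal/mol to -1.3 kcal/mol, median -1.8 kcal/mol; here it lies inside that range. A margin of 0.7 kcal/mol around the electronic barrier less 1.8 kcal/mol took in at least four in five of these reactions: keep it for a further reaction. Here: 34.8 kcal/mol less 1.8 kcal/mol leaves 33.0 kcal/mol, against 33.3 kcal/mol computed: 0.3 kcal/mol apart, inside the margin.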